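I begin with the drawing: `[n:8]1cc(/C=C/c2c(n[nH]c2)-c2[nH]c3cc(ccc3n2)OC)cc(OC)c1.Fc1ccc(cc1)[CH2:5][Br:3]>>O(c1cc(/C=C/c2c(-c3nc4c([nH]3)cc(cc4)OC)n[nH]c2)c[n+:8]([CH2:5]c2ccc(F)cc2)c1)C.[Br-:3]`. The forecaster thought of N8 attacking C5 from the backside, with bromide leaving in one concerted act.

I fix the atoms. N8 is the ring nitrogen of the substrate. C5 is the methylene carbon of the fluorobenzyl bromide, and it carries Br3. Two bonds change: N8-C5 forms and C5-Br3 breaks. Two neutral reactants give a cation and bromide.

Now the height of the barrier. The forecaster reasoned that nothing would offset the cost of separating the charges. The forecaster expected the benzylic position to help through overlap of the ring with the orbital at C5. It judged the para fluorine to have little net effect. It argued that the large polarizable ring system could stabilize the positive charge. The forecaster assumed that the fluorobenzyl ring would lie stacked on the flat substrate before reaction. It expected that contact to be partly given up at the saddle point, and it reasoned that this would raise the barrier. The forecaster weighed these effects into one figure for the barrier.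

Now the geometry. The forecaster pictured a late and open transition state at the benzylic centre. It expected C5-Br3 to be stretched well past its normal length. It expected N8-C5 to be longer than the final bond.

I leave the forecast here and name the step.

The step is a displacement of halide from an alkyl halide by a pyridine-type nitrogen.

I turn to the calculation.

Energies and structures were computed with a neural network potential, OrbMol v2.

Barriers count from the complex of both partners, as gas-phase electronic energy, save where noted.

I want the height of the saddle point. The calculation gives the step a 30.4 kcal/mol barrier. The blind guess of 21.0 kcal/mol for the barrier ended up 9.4 kcal/mol too low. The path began from one starting conformer.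

I move on to the saddle point itself. GFN2-xTB provided both the charges and the Wiberg bond orders. I check the two partners. The substrate has given up charge at the saddle point. The fluorobenzyl bromide has taken up charge at the saddle point.

Next I take C5-Br3. In the reactant I read a C5-Br3 distance of 1.96 Å at the reactant end. The saddle point shows C5-Br3 at 2.58 Å in the transition structure, with C5-Br3 with a bond order of 0.45. The guess of 2.50 Å for C5-Br3 was 0.08 Å too short.

Then I take N8-C5. The product has N8-C5 of length 1.50 Å at the product end of the path. The saddle point shows N8-C5 of length 1.97 Å at the saddle point, with N8-C5 with a bond order of 0.35. The forecast of 2.08 Å for N8-C5 turned out 0.11 Å too long. The potential stands in for ωB97M-V/def2-TZVPD.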